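Question: for the cycloaddition `COc1ccc([C:3]#[N+:2][CH2-:7])cc1.CO[CH:1]=[CH2:9]>>COc1ccc([C:3]2=[N:2][CH2:7][C@@H:1](OC)[CH2:9]2)cc1`, follow the reacting bonds along the computed path and say where the transition state lies and how high it is.

Start with what the drawn structures show. In `COc1ccc([C:3]#[N+:2][CH2-:7])cc1` three reacting atoms stand in a row. C7 is a methylene end that carries the formal negative charge, N2 in the middle carries the formal positive charge, and C3 is drawn with a triple bond to N2. C3 also bears the benzene ring, which has a methoxy group on the carbon opposite to C3. The other molecule, `CO[CH:1]=[CH2:9]`, is an alkene. Its C1 carries a methoxy group and one hydrogen, and its C9 is an unsubstituted methylene end.

The product `COc1ccc([C:3]2=[N:2][CH2:7][C@@H:1](OC)[CH2:9]2)cc1` tells which atoms have to meet. C3 is joined to C9 and C7 is joined to C1, so a five-membered ring closes that holds one nitrogen and four carbons. In the list of bonds, C3-C9 forms and C7-C1 forms. The alkene bond C9-C1 drops to a single bond, and the triple bond C3-N2 drops to a double bond. The methoxy group of the alkene ends up on the ring carbon next to the methylene group that is bonded to nitrogen, and that carbon is a stereocentre in the product.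

Three questions are open. Does the path run through an intermediate or in a single pass? Where on that path does the transition state lie, and how far has each of the two new bonds come there? How high is the barrier?

Two conventions come before any number. For the energies, the level is B3LYP-D3(BJ)/def2-SVP in the gas phase and the energies are given in electronic energy, unless something else is named; a barrier is counted from the complex of the two partners. For the bonds, bond orders are Wiberg bond orders in the IAO basis and charges are IAO charges.

On the shape of the path, the calculation finds that the path runs in one stage.

Now walk along it from the reactant end, and look at the two carbon-carbon distances that have to close, each with its bond order. The calculation shows that at 25% of the stretch of the path in which the bonds change the electronic energy at B3LYP-D3(BJ)/def2-SVP in the gas phase is 12.0 kcal/mol above the complex of the two partners, with C3-C9 at 2.53 Å (bond order 0.13), C7-C1 at 2.66 Å (0.12).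

Next comes the top of the profile. According to the computed path, the transition state lies at 41% of the stretch of the path in which the bonds change. What do the two new bonds look like there, set against each other? In terms of progress, at the transition state, C3-C9 and C7-C1 are about equally far along. Taking all the bond changes as the scale, judged by how far the bond changes have come, the transition state is early.

A step beyond the top, the same two distances and bond orders are the things to read again, along with the energy. There, at 49% of the stretch of the path in which the bonds change the electronic energy at B3LYP-D3(BJ)/def2-SVP in the gas phase is 13.1 kcal/mol above the complex of the two partners, with C3-C9 at 2.29 Å (bond order 0.38), C7-C1 at 2.33 Å (0.38).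

A further mark on the way to the ring is the place where each new bond has its midpoint. For the bond at the aryl-bearing carbon, C3-C9 reaches half of its change at 56% of the stretch of the path in which the bonds change. For the bond at the methoxy-bearing carbon, C7-C1 reaches half of its change at 55% of that stretch.

The last question is the height. The path's own profile has a barrier of 14.2 kcal/mol in electronic energy above the complex of the two partners at B3LYP-D3(BJ)/def2-SVP in the gas phase. A single-point energy on the same geometries yields a barrier of 16.0 kcal/mol in electronic energy above the complex of the two partners at ωB97M-V/def2-TZVP//B3LYP-D3(BJ)/def2-SVP in the gas phase.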